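What does the drawing settle before any energy is asked for? The step is `COc1ccc([N:7]2[CH2:6][CH2:9][C:5]2=O)cc1>>COc1ccc([N:7]=[C:5]=O)cc1.[CH2:6]=[CH2:9]`. N7 carries the para-methoxyphenyl group, C5 carries the carbonyl oxygen, and C6 and C9 are plain methylene ends. The ring as drawn has four atoms: N7, C6, C9 and C5. As drawn, from left to right, this step is a [2+2] cycloreversion of a beta-lactam to an alkene and an isocyanate. Two bonds have to break, C9-C5 and C6-N7. C9-C6 rises to a double bond, and N7-C5 rises to a double bond.

How hard should that be? From the structures one would expect a demanding four-centre fragmentation. The forecaster reasoned that both sigma bonds would have to be largely broken before the pi bonds appeared. It also expected the para-methoxyphenyl group to stabilise positive charge building on N7. The forecaster thought that two fragments from one ring should cost energy, and it expected the conjugated pi system of the isocyanate to offset part of that cost. The products should then lie above the reactant.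

A barrier is a difference between two points, and a sceptic wants both points named before trusting any figure. Barriers are counted from the reactant at its lowest located minimum; unless something else is named they are given in electronic energy, in the gas phase, at ωB97M-V/def2-TZVP//B3LYP-D3(BJ)/def2-SVP.

How high is the saddle point, then? The calculation gives a 60.5 kcal/mol barrier in electronic energy above the reactant at its lowest located minimum at ωB97M-V/def2-TZVP//B3LYP-D3(BJ)/def2-SVP in the gas phase. The blind forecast of 55.0 kcal/mol for the barrier in electronic energy above the reactant at its lowest located minimum at ωB97M-V/def2-TZVP//B3LYP-D3(BJ)/def2-SVP in the gas phase came out 5.5 kcal/mol too low.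

Is there another place to start the count? The path has a minimum of its own at the reactant end, and that point has to be checked separately. Here the step shows a 60.5 kcal/mol barrier in electronic energy above the minimum at the reactant end of the path at ωB97M-V/def2-TZVP//B3LYP-D3(BJ)/def2-SVP in the gas phase.

What happens when the geometries stay and the method changes? On the geometries optimised at B3LYP-D3(BJ)/def2-SVP, the saddle point's and those of the minima on both sides, the barrier in electronic energy above the reactant at its lowest located minimum in the gas phase comes to 56.4 kcal/mol at B3LYP-D3(BJ)/def2-SVP, 61.5 kcal/mol at M06-2X/6-31G(d), 61.5 kcal/mol at ωB97X-D/def2-TZVP and 60.5 kcal/mol at ωB97M-V/def2-TZVP. Each of two other methods can also be set directly against the one that supplied the geometries. Set against B3LYP-D3(BJ)/def2-SVP, M06-2X/6-31G(d)//B3LYP-D3(BJ)/def2-SVP raises the barrier, counted from the reactant at its lowest located minimum, by 5.1 kcal/mol, both in electronic energy in the gas phase. Set against B3LYP-D3(BJ)/def2-SVP, ωB97X-D/def2-TZVP//B3LYP-D3(BJ)/def2-SVP raises the barrier, counted from the reactant at its lowest located minimum, by 5.1 kcal/mol, both in electronic energy in the gas phase.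

Where does the step lead? The path itself arrives at a reaction energy of 18.7 kcal/mol in electronic energy between the minima at the two ends of the path at ωB97M-V/def2-TZVP//B3LYP-D3(BJ)/def2-SVP in the gas phase. Beside it stands a reaction energy of 17.9 kcal/mol in electronic energy between the minima at the two ends of the path at B3LYP-D3(BJ)/def2-SVP in the gas phase. One question remains: what does it cost once the alkene and the isocyanate have parted completely? The answer is a reaction energy of 19.9 kcal/mol in electronic energy between the separate, relaxed molecules of the two sides at ωB97M-V/def2-TZVP//B3LYP-D3(BJ)/def2-SVP in the gas phase. The blind forecast of 8.0 kcal/mol for the reaction energy in electronic energy between the separate, relaxed molecules of the two sides at ωB97M-V/def2-TZVP//B3LYP-D3(BJ)/def2-SVP in the gas phase came out 11.9 kcal/mol too low.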